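`FC(F)(F)c1cccc([CH2:3][OH:4])c1.C/[CH:5]=[N:7]/C>>FC(F)(F)c1cccc([CH:3]=[O:4])c1.C[CH2:5][NH:7]C`

`FC(F)[CH2:3][OH:4].C/[CH:5]=[N:7]/C>>FC(F)[CH:3]=[O:4].C[CH2:5][NH:7]C`

The two reactions drawn here belong to one class: read from left to right, each is an uncatalysed transfer of two hydrogens from an alcohol to an imine.

Same in both reactions: the imine, the reacting atoms and the bond changes. The imine has C5 double-bonded to N7, with one methyl group on C5 and another on N7; C5 also holds one hydrogen. The other reactant is a primary alcohol in both cases: C3 holds O4, H3 and one further hydrogen that stays there throughout, and O4 holds H4. Bond bookkeeping: H3-C5 forms and H4-N7 forms, while H3-C3 breaks and O4-H4 breaks. C3-O4 rises to a double bond and C5-N7 drops to a single bond.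

The one thing changed is the group on C3. In the 3-(trifluoromethyl)phenyl member, C3 is bonded to a benzene ring, and the trifluoromethyl group sits on that ring, meta to the ring carbon that holds C3. In the difluoromethyl member, C3 is bonded to a carbon holding two fluorines and one hydrogen. Either way the varied group is attached directly to C3, a reacting atom; the fluorines of the difluoromethyl member are on the neighbouring carbon, and those of the 3-(trifluoromethyl)phenyl member are out on the ring substituent.

Products: each alcohol ends up as the aldehyde with the same group on C3, with C3 and O4 as its carbonyl. The imine ends up as ethylmethylamine in both members, with the former H3 on C5 and the former H4 on N7.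

Each structure is optimised at B3LYP-D3(BJ)/def2-SVP, and the harmonic frequencies are computed on it at the same level; the level and the medium stay the same throughout: B3LYP-D3(BJ)/def2-SVP, in the gas phase; either member's barrier starts from the separated molecules; two barriers that lie 1.0 kcal/mol or less apart count as too close to call; 298.15 K and 1 atm, ideal gas, are the conditions of the free energies; from two separated molecules a barrier in free energy also counts the free motion that is lost when the two move as one at the saddle point, which the electronic energy leaves out.

In electronic energy the calculation gives 15.9 kcal/mol for the 3-(trifluoromethyl)phenyl member and 17.1 kcal/mol for the difluoromethyl member; the 3-(trifluoromethyl)phenyl member's is the lower by 1.2 kcal/mol.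

For the 3-(trifluoromethyl)phenyl member the barrier in free energy is 26.3 kcal/mol, for the difluoromethyl member it is 28.3 kcal/mol; between the two lies a gap of 2.0 kcal/mol, the 3-(trifluoromethyl)phenyl member being the lower.

The change from electronic energy to free energy moves the 3-(trifluoromethyl)phenyl member's barrier by +10.4 kcal/mol and the difluoromethyl member's by +11.2 kcal/mol; the difluoromethyl member's barrier less the 3-(trifluoromethyl)phenyl member's makes a gap of +1.2 kcal/mol before the change and of +2.0 kcal/mol after, a move of 0.8 kcal/mol.

Across 169 counted pairs of 157 reactions in this class, by size, the median move is 10.4 kcal/mol for a barrier and 0.4 kcal/mol for a gap, and eight gaps of ten move by 0.9 kcal/mol or less; of the 97 pairs whose gap is called in electronic energy, the order in free energy is the same in 79, the reverse in none and too close to call in 18; the class's count takes in this pair too.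

If a further pair of this class is in question, the gap in electronic energy carries over to free energy as it is, within 0.9 kcal/mol in eight cases of ten; a single barrier is another matter: its median move, 10.4 kcal/mol, is at least twice the gap's, 0.4 kcal/mol; none of these numbers says how accurate the harmonic treatment is.

The gap of this pair moves by 0.8 kcal/mol, which lies within the 0.9 kcal/mol that covers eight cases of ten; the order of the two holds, with the 3-(trifluoromethyl)phenyl member the lower in electronic energy as in free energy.

How often such an estimate holds was counted on some computed cases of the class; for further cases it may hold less often.

Outside that comparison, on the same geometries, the more reliable ωB97M-V/def2-TZVP gives electronic barriers of 26.3 kcal/mol for the 3-(trifluoromethyl)phenyl member and 28.2 kcal/mol for the difluoromethyl member.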